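On seeing `c1cc([C@H:11]2[CH:7]=[CH:1][CH2:6][CH:8]=[CH:9]2)co1>>c1cc(-[c:11]2[cH:7][cH:1][cH:6][cH:8][cH:9]2)co1.[H][H]`, the forecaster thought first of the two hydrogens on the saturated ring carbons. H11 is bonded to C11, which also carries the furan ring, and H6 is bonded to C6, across the six-membered ring from it. C7 and C1 are joined by a double bond, and so are C8 and C9. The step drawn here, read from left to right, is a loss of dihydrogen from a cyclohexa-1,4-diene to an arene. H11-H6 forms. H11-C11 and C6-H6 break. Both ring carbons that lose a hydrogen become part of the new benzene ring, which stays attached to the furan ring at C11.

What would such a step cost? The forecaster reasoned that two carbon-hydrogen bonds, which it mistook for strong ones though both are doubly allylic and unusually weak, would have to stretch considerably before anything paid them back. It expected the hydrogen-hydrogen bond and the spreading of the ring's electrons to repay that cost only later. The furan ring on C11 was thought to help a little, since it could delocalize partial charge or radical character at C11 and conjugate with the forming benzene ring. It judged that the barrier should lie somewhat below that of the parent ring without the furan group, and it guessed a figure on that reasoning.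

What would the saddle point look like? The forecaster pictured both breaking bonds stretched well past a normal carbon-hydrogen length and still unbroken. It thought that H11 and H6 should already be close enough to count as bonded, since their new bond would have to make up for the two being lost. It expected the stretch of C6-H6 to be about as advanced as that of H11-C11. The forecaster assumed that breaking and making would have come equally far, and it concluded that the transition state would be central.

What does the calculation say about the energy? What follows is electronic energy at ωB97M-V/def2-TZVP on geometries from B3LYP-D3(BJ)/def2-SVP in the gas phase wherever nothing else is named, with each barrier counted from the reactant at its lowest located minimum. For the two ends of the step it has a reaction energy in electronic energy between the separate, relaxed molecules of the two sides at ωB97M-V/def2-TZVP//B3LYP-D3(BJ)/def2-SVP in the gas phase that comes to -2.0 kcal/mol. The climb comes out as a barrier of 48.2 kcal/mol in electronic energy above the reactant at its lowest located minimum at ωB97M-V/def2-TZVP//B3LYP-D3(BJ)/def2-SVP in the gas phase. The blind forecast of 44.0 kcal/mol for the barrier in electronic energy above the reactant at its lowest located minimum at ωB97M-V/def2-TZVP//B3LYP-D3(BJ)/def2-SVP in the gas phase was 4.2 kcal/mol too low.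

How does the path run, and how long are the changing bonds at its saddle point? The path runs in one stage. The hydrogen pair comes first. The path ends with H11-H6 measuring 0.76 Å at the product end of the path, and the saddle point has H11-H6 measuring 1.04 Å at the transition state. The forecast of 0.98 Å for H11-H6 was 0.06 Å too short, which counts as a hit.

Turn now to the carbon C6. The path opens with C6-H6 measuring 1.11 Å at the reactant end of the path, and the optimised saddle structure has C6-H6 measuring 1.46 Å at the transition state. The forecast of 1.45 Å for C6-H6 was 0.01 Å too short, which counts as a hit.

C11 remains. Here the path opens with H11-C11 measuring 1.11 Å at the reactant end of the path, and the saddle point carries H11-C11 measuring 1.51 Å at the transition state. H11-C11 at the transition state, 1.51 Å, is longer than C6-H6, 1.46 Å.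

How much of each bond stands at the saddle point? The bond orders are of Wiberg's kind, in the IAO basis and the charges are IAO charges, at B3LYP-D3(BJ)/def2-SVP. The three bonds to hydrogen show a bond order of 0.41 for H11-H6 at the transition state, a bond order of 0.45 for H11-C11 and a bond order of 0.49 for C6-H6. Around the ring, the calculation has a bond order of 1.15 for C11-C7, a bond order of 1.17 for C1-C6 and a bond order of 1.73 for C7-C1. The two hydrogens begin as H11 with a charge of 0.14 e at the reactant end of the path and H6 with a charge of 0.14 e. At the saddle point the charges are H11 with a charge of 0.03 e at the transition state and H6 with a charge of 0.05 e.

Where does the saddle point stand on the way from reactant to product? H11-C11 has covered 51% of the way to its product bond order, and C6-H6 has covered 48% of the way to its product bond order. H11-C11 and C6-H6 are about equally far along at the transition state. As for the new bond, H11-H6 has covered 40% of the way to its product bond order at the transition state. On average the three forming and breaking bonds stand at 46% of their change in bond order, with a synchronicity of 0.94 at the transition state. The blind forecast that the transition state would be central holds: the saddle point is central.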